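`COC[C@@H:2](C)[CH2:8][N+:4](C)(C)[O-:9]`

Which bonds are made and broken among H2, O9, C2, C8 and N4 in `COC[C@@H:2](C)[CH2:8][N+:4](C)(C)[O-:9]>>COC[C:2](C)=[CH2:8].C[N:4](C)[OH:9]`, and what barrier does this step have in two kinds of calculation, beside the other steps of its class?

As drawn, from left to right, this step is a Cope elimination.

H2-O9 forms, and H2-C2 and C8-N4 break. The reactant is a neutral amine oxide. N4 carries a formal positive charge and bears two methyl groups, C8 and O9, while O9 carries a formal negative charge and bears no hydrogen. C8 is a methylene carbon between N4 and C2. C2 is a stereocentre as drawn and, beyond H2 and C8, bears a methyl group and a methoxymethyl group. The hydrogen that O9 receives comes from within the same molecule, from the carbon next to C8, and no second reactant takes part. In the alkene `[CH2:8]=[C:2](C)COC`, C2-C8 rises to a double bond, C2 bears no hydrogen, and C8 is a methylene end. In the other product, dimethylhydroxylamine `C[N:4](C)[OH:9]`, N4 and O9 are both uncharged and O9 bears the former H2.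

The geometries come from B3LYP-D3(BJ)/def2-SVP; the barriers, electronic energies in the gas phase, count from the reactant at its lowest located minimum.

At B3LYP/def2-SVP this step's barrier is 19.9 kcal/mol, at B3LYP-D3(BJ)/def2-SVP 19.0 kcal/mol: a move by -0.9 kcal/mol.

In its class, 58 steps computed alike, the same change comes to +0.6 kcal/mol in the median and to between -0.2 kcal/mol and +1.3 kcal/mol in eight of ten: this step lies under the lower end of that span.

The class moves by +0.6 kcal/mol in the median, by less than its allowance; on a single step the median may help or not; for a next step computed alike expect the barrier at B3LYP-D3(BJ)/def2-SVP within 0.8 kcal/mol of its barrier at B3LYP/def2-SVP plus the class's median: in the class itself that held for eight of ten or more of the steps.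

This step's own barriers, 19.9 kcal/mol at B3LYP/def2-SVP and 19.0 kcal/mol at B3LYP-D3(BJ)/def2-SVP, differ by 0.9 kcal/mol; the class's median added gives a sum of 20.5 kcal/mol, 1.5 kcal/mol away: outside the allowance; for this one step adding the median widens the miss.

This step is itself among the 58 steps counted. B3LYP-D3(BJ)/def2-SVP puts this step's barrier too low: on the same geometries ωB97M-V/def2-TZVP gives 28.8 kcal/mol.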